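`CC(C)(C)[C:1]12O[N:7]1[C:8](N)=[CH:9]2`

I start with what is drawn. C1 carries the tert-butyl group and is bonded to the oxygen, to N7 and to C9. C8 carries the amino group and is double-bonded to C9, which holds one hydrogen. N7 is bonded to C1, to C8 and to the oxygen. Written out, the step is `CC(C)(C)[C:1]12O[N:7]1[C:8](N)=[CH:9]2>>CC(C)(C)[c:1]1o[n:7][c:8](N)[cH:9]1`.

I count the rings on the left. C1, the oxygen and N7 make a three-membered ring. C1, N7, C8 and C9 make a four-membered ring. The two rings share C1-N7. On the right there is one five-membered ring, so C1-N7 breaks. I draw that ring with alternating bonds. C1-C9 gains double-bond character. C8-C9 drops to a single bond. C8-N7 gains double-bond character.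

Two questions stay open. How high is the barrier to this reorganisation? And how far does that number differ from level to level?

I fix the geometries now. The saddle point and the minima on both sides were optimised at B3LYP-D3(BJ)/def2-SVP, in gas phase. Every other level here is a single point on those geometries. Unless something else is named, an energy here is an electronic energy at B3LYP-D3(BJ)/def2-SVP in the gas phase, and a barrier is counted from the minimum at the reactant end of the path.

I begin with the level of the geometries. The calculation gives a barrier in electronic energy above the minimum at the reactant end of the path at B3LYP-D3(BJ)/def2-SVP in the gas phase that comes to 20.4 kcal/mol. For the whole step I write down a reaction energy of -68.8 kcal/mol in electronic energy between the minima at the two ends of the path at B3LYP-D3(BJ)/def2-SVP in the gas phase.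

On to the second level. The saddle point now stands at a barrier in electronic energy above the minimum at the reactant end of the path at M06-2X/def2-TZVP//B3LYP-D3(BJ)/def2-SVP in the gas phase that comes to 22.4 kcal/mol. The two ends of the step are separated by a reaction energy of -64.7 kcal/mol in electronic energy between the minima at the two ends of the path at M06-2X/def2-TZVP//B3LYP-D3(BJ)/def2-SVP in the gas phase. I note the shift straight away. Going from B3LYP-D3(BJ)/def2-SVP to M06-2X/def2-TZVP//B3LYP-D3(BJ)/def2-SVP, in electronic energy in the gas phase, raises the barrier, counted from the minimum at the reactant end of the path, by 2.0 kcal/mol.

One level remains. I take a barrier in electronic energy above the minimum at the reactant end of the path at ωB97M-V/def2-TZVP//B3LYP-D3(BJ)/def2-SVP in the gas phase that comes to 21.3 kcal/mol. Beside it goes a reaction energy of -64.8 kcal/mol in electronic energy between the minima at the two ends of the path at ωB97M-V/def2-TZVP//B3LYP-D3(BJ)/def2-SVP in the gas phase. I close with the shift for this one. Going from B3LYP-D3(BJ)/def2-SVP to ωB97M-V/def2-TZVP//B3LYP-D3(BJ)/def2-SVP, in electronic energy in the gas phase, moves the barrier, counted from the minimum at the reactant end of the path, by 0.9 kcal/mol, which counts as about the same.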